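The one bond that has to be made in `C/[C:6](=[N:3]\C1CC1)[N-:8][N+:5]#[C:7]c1cc(F)cc(F)c1>>C[c:6]1[n:3](C2CC2)[c:7](-c2cc(F)cc(F)c2)[n:5][n:8]1` is C7-N3, and no bond has to be broken. The step drawn here, read from left to right, is a ring closure of an N-imidoyl nitrile imine to a 4H-1,2,4-triazole. In the drawn reactant, C6 carries the methyl group and stands in a double bond to N3 and a single bond to N8, while N3 carries the cyclopropyl group. N8 bears the formal negative charge and N5 the formal positive charge, and N5 is joined to C7 by a triple bond. C7 carries the difluorophenyl group. The chain C7, N5, N8, C6, N3 has its ends at C7 and N3, so the new bond closes a five-membered ring. In the drawn product, N3 stands in that ring between C6 and C7, still with its cyclopropyl group, and the formal charges are gone. N8-C6, single in the reactant, gains double-bond character, while the triple bond C7-N5 and the double bond C6-N3 give way to ring bonds of the triazole.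

The saddle point and the minima on both sides were optimised at B3LYP-D3(BJ)/def2-SVP. Each further level is a single point on those structures: PBE0-D3(BJ)/def2-SVP, M06-2X/6-31G(d) and ωB97M-V/def2-TZVP. How far does each of these levels shift the barrier to forming C7-N3? How high is the barrier at each level? And what reaction energy does each level give for the ring closure? What follows is electronic energy at B3LYP-D3(BJ)/def2-SVP in the gas phase, with each barrier counted from the reactant at its lowest located minimum, wherever nothing else is named.

The shifts come level by level. The first single point keeps the basis set of the optimisation: in electronic energy in the gas phase, the change from B3LYP-D3(BJ)/def2-SVP to PBE0-D3(BJ)/def2-SVP//B3LYP-D3(BJ)/def2-SVP moves the barrier, counted from the reactant at its lowest located minimum, by 0.4 kcal/mol: the two values count as about the same. The second changes both the density functional and the basis set: in electronic energy in the gas phase, the change from B3LYP-D3(BJ)/def2-SVP to M06-2X/6-31G(d)//B3LYP-D3(BJ)/def2-SVP moves the barrier, counted from the reactant at its lowest located minimum, by 0.9 kcal/mol: the two values count as about the same. The third also changes both: in electronic energy in the gas phase, the change from B3LYP-D3(BJ)/def2-SVP to ωB97M-V/def2-TZVP//B3LYP-D3(BJ)/def2-SVP moves the barrier, counted from the reactant at its lowest located minimum, by 0.7 kcal/mol: the two values count as about the same.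

The barriers themselves run in the same sequence, beginning with the level of the optimisation. Closure of the ring meets a barrier of 4.9 kcal/mol in electronic energy above the reactant at its lowest located minimum at B3LYP-D3(BJ)/def2-SVP in the gas phase. The first single point gives a barrier of 5.3 kcal/mol in electronic energy above the reactant at its lowest located minimum at PBE0-D3(BJ)/def2-SVP//B3LYP-D3(BJ)/def2-SVP in the gas phase. Next comes a barrier of 5.8 kcal/mol in electronic energy above the reactant at its lowest located minimum at M06-2X/6-31G(d)//B3LYP-D3(BJ)/def2-SVP in the gas phase. The third single point gives a barrier of 4.2 kcal/mol in electronic energy above the reactant at its lowest located minimum at ωB97M-V/def2-TZVP//B3LYP-D3(BJ)/def2-SVP in the gas phase.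

Now the reaction energies, for the whole change from the open chain to the triazole ring. The level of the optimisation has a reaction energy that comes to -54.0 kcal/mol in electronic energy between the reactant and the product, each at its lowest located minimum at B3LYP-D3(BJ)/def2-SVP in the gas phase. The first single point yields a reaction energy that comes to -59.5 kcal/mol in electronic energy between the reactant and the product, each at its lowest located minimum at PBE0-D3(BJ)/def2-SVP//B3LYP-D3(BJ)/def2-SVP in the gas phase. Next comes a reaction energy that comes to -62.9 kcal/mol in electronic energy between the reactant and the product, each at its lowest located minimum at M06-2X/6-31G(d)//B3LYP-D3(BJ)/def2-SVP in the gas phase. The third single point yields a reaction energy that comes to -63.6 kcal/mol in electronic energy between the reactant and the product, each at its lowest located minimum at ωB97M-V/def2-TZVP//B3LYP-D3(BJ)/def2-SVP in the gas phase.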